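The bonds to be made and broken are read from the labelled reaction `C[S:8]C1CC1.C[C:5](=[O:2])[O:9][OH:3]>>C[S@:8](C1CC1)=[O:3].C[C:5]([OH:2])=[O:9]`. As drawn, from left to right, this step is an oxidation of a sulfide or thiophene at sulfur by a peracid. The sulfide `C[S:8]C1CC1` is methyl cyclopropyl sulfide: S8 carries a methyl group and a cyclopropyl group, a three-membered carbon ring joined to sulfur through one of its carbons, and S8 has no bond to oxygen. The peracid `C[C:5](=[O:2])[O:9][OH:3]` is peracetic acid. In it, C5 bears a methyl group, a double bond to O2 and a single bond to O9; O9 is singly bonded to O3, and O3 carries H3. Two bonds form, S8-O3 and H3-O2. Two bonds break, O3-H3 and O3-O9. Two further bonds change order: O9-C5 rises to a double bond, and C5-O2 drops to a single bond. Of the two peroxide oxygens, O3 is the atom that passes to S8, and O9 stays on C5. The hydrogen H3 passes from O3 to O2, the oxygen that was the carbonyl oxygen of the peracid. The carbon skeletons of both molecules stay as drawn: the cyclopropyl ring remains closed, and the methyl groups keep their places on S8 and C5. New in the sulfoxide `C[S@@:8](=[O:3])C1CC1` is the S8-O3 bond, drawn double; S8 now bears the methyl group, the cyclopropyl group and O3, and is drawn with a defined configuration. New in acetic acid, `C[C:5](=[O:9])[OH:2]`, is the H3-O2 bond, and C5 now bears the hydroxyl oxygen O2 and the doubly bonded O9. Barriers from the complex of the two partners, in electronic energy, in the gas phase, on geometries optimised at B3LYP-D3(BJ)/def2-SVP. From the separated molecules this step's barrier at B3LYP-D3(BJ)/def2-SVP reads 1.8 kcal/mol; they first bind to a complex 10.1 kcal/mol below them, and from that complex the barriers here are counted. The depth of the complex is no sharp number here: in a double-zeta basis close partners borrow each other's basis functions, and that lowers both the complex and the transition state by a few kcal/mol against the separated molecules. This step's barrier is 11.9 kcal/mol at B3LYP-D3(BJ)/def2-SVP and 9.6 kcal/mol at B3LYP-D3(BJ)/def2-TZVP: it moves by -2.3 kcal/mol. For that change the class's median is -3.3 kcal/mol over 75 steps computed alike; eight of ten lie between -4.7 kcal/mol and -2.0 kcal/mol; this step lies inside that span. A next step of this class computed alike: its barrier at B3LYP-D3(BJ)/def2-SVP plus the class's median, give or take 1.4 kcal/mol, is what to expect at B3LYP-D3(BJ)/def2-TZVP: it held in eight of ten or more of these steps. For this step the sum is 8.6 kcal/mol and the barrier at B3LYP-D3(BJ)/def2-TZVP 9.6 kcal/mol: 1.0 kcal/mol apart, within the allowance; taken as it is, the barrier at B3LYP-D3(BJ)/def2-SVP misses that at B3LYP-D3(BJ)/def2-TZVP by 2.3 kcal/mol; this step is one of the 75 steps counted.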